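Notes on one swapped group, starting from the drawing. The bromo member: `Br[C:9]([CH:8]=[CH2:1])=[CH2:6].FC[CH:2]=[O:7]>>FC[C@@H:2]1[CH2:1][CH:8]=[C:9](Br)[CH2:6][O:7]1`. The diene `[CH2:1]=[CH:8][C:9](=[CH2:6])Br` carries bromine on C9, and the aldehyde `[O:7]=[CH:2]CF` carries a fluoromethyl group on C2. The propyl member uses the diene `[CH2:1]=[CH:8][C:9](=[CH2:6])CCC` with the same aldehyde, and a propyl group stands on C9 where the bromine stood. C9 forms no new bond itself. It sits next to C6, and C6 is one of the atoms that does: C6-O7 forms at that end of the diene, and C1-C2 forms at the other end. The product is a six-membered ring with one oxygen in it, `FC[C@@H:2]1[CH2:1][CH:8]=[C:9](Br)[CH2:6][O:7]1` for bromo and `CCC[C:9]1=[CH:8][CH2:1][C@H:2](CF)[O:7][CH2:6]1` for propyl. In the drawing C8-C9 rises to a double bond, and C1-C8, C6-C9 and C2-O7 drop to single bonds.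

The forecaster reasoned that the fluoromethyl group would pull density out of the carbonyl and leave the aldehyde as the electron-poor partner. It thought the reaction would be driven by the diene giving density to the aldehyde. The forecaster reasoned that a richer diene should have a lower barrier and that a drained one should have a higher barrier. The propyl group was thought to be a weak donor that would push density toward the diene termini. Bromine was thought to leave the diene poorer on balance, since its inductive pull would outweigh its lone pairs. The forecaster expected the propyl member to have the lower barrier and put a value on the gap.

Unless the sentence names something else, read every energy as electronic energy at ωB97M-V/def2-TZVP on geometries from B3LYP-D3(BJ)/def2-SVP in the gas phase and every barrier as measured from the separated molecules. The members are compared by their exo transition states, and the endo ones are left out. The blind forecast that the propyl member would have the lower barrier holds: the barrier in electronic energy above the separated molecules at ωB97M-V/def2-TZVP//B3LYP-D3(BJ)/def2-SVP in the gas phase for the propyl member, 23.3 kcal/mol, is lower than that for the bromo member, 25.3 kcal/mol. On the size of the gap, the blind forecast of 2.0 kcal/mol for the gap by which the propyl member would lie below the other, both barriers taken in electronic energy above the separated molecules at ωB97M-V/def2-TZVP//B3LYP-D3(BJ)/def2-SVP in the gas phase, came out exactly right, which counts as a hit. In the calculation, the barrier in electronic energy above the separated molecules at ωB97M-V/def2-TZVP//B3LYP-D3(BJ)/def2-SVP in the gas phase of the propyl member lies 2.0 kcal/mol below that of the bromo member.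

Now the two transition states, one bond at a time. The swapped group sits on C9, with C6 as its neighbour. The bond to ask about next is C6-O7. C6-O7 at the transition state of the propyl member, 2.10 Å, is longer than that bond at the transition state of the bromo member, 2.04 Å. At the other end of the diene sits C1-C2. C1-C2 at the transition state of the propyl member, 2.02 Å, is shorter than that bond at the transition state of the bromo member, 2.07 Å.

On the bond orders, the bond orders are of Wiberg's kind, in the IAO basis, at B3LYP-D3(BJ)/def2-SVP. Next, how far the new bonds have come: the mean share of their change in bond order that the two forming bonds have made at the transition state of the bromo member, 40%, and that at the transition state of the propyl member, 41%, are about the same. How evenly do they change? The synchronicity at the transition state of the bromo member, 0.89, is larger than that at the transition state of the propyl member, 0.82. Where on the path does the saddle point sit? The transition state is central in both members. Where does the step end? The reaction energy in electronic energy between the separate, relaxed molecules of the two sides at ωB97M-V/def2-TZVP//B3LYP-D3(BJ)/def2-SVP in the gas phase for the bromo member, -30.8 kcal/mol, and that for the propyl member, -31.1 kcal/mol, are about the same.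

One more look at the two barriers. The barrier in electronic energy above the separated molecules at B3LYP-D3(BJ)/def2-SVP in the gas phase for the bromo member, 19.2 kcal/mol, is higher than that for the propyl member, 15.8 kcal/mol.

Does the C6-O7 distance at the transition state go along with the barrier here?

In this pair the lower barrier in electronic energy above the separated molecules at ωB97M-V/def2-TZVP//B3LYP-D3(BJ)/def2-SVP in the gas phase goes with the longer C6-O7 distance at the transition state.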